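`Fc1ccc([C:2]#[N+:5][O-:9])cc1.C[C:7](F)=[CH2:4]`

Notes on a single swap, with the same nitrile oxide in both reactions. In `[O-:9][N+:5]#[C:2]c1ccc(F)cc1`, the carbon C2 carries the fluorophenyl ring and is bonded to N5, and N5 is bonded to the oxygen O9. The alkene partner has a methyl group on C7 and two hydrogens on the methylene end C4. The fluoro member uses `[CH2:4]=[C:7](C)F`, with fluorine as the other group on C7. The methyl member uses `[CH2:4]=[C:7](C)C`, with a second methyl group there. The varied group sits directly on C7, an atom that gains a bond. C2-C7 forms and O9-C4 forms, and at the transition state C2, N5, O9, C4 and C7 make a ring of five atoms.

The forecaster reasoned that the methyl alkene would have a slight frontier-orbital advantage. It argued that fluorine would let C7 pyramidalize more easily as C2 approached. It expected the fluoro alkene to spend less on distortion. The forecaster judged that the distortion side would outweigh the orbital match, and it expected the fluoro member to have the lower barrier.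

Barriers are counted from the separated molecules; unless something else is named they are given in electronic energy, in the gas phase, at ωB97M-V/def2-TZVP//B3LYP-D3(BJ)/def2-SVP. The blind forecast that the fluoro member would have the lower barrier does not hold: the barrier in electronic energy above the separated molecules at ωB97M-V/def2-TZVP//B3LYP-D3(BJ)/def2-SVP in the gas phase for the methyl member, 17.2 kcal/mol, is lower than that for the fluoro member, 18.8 kcal/mol. Concerning the size of the gap, the blind forecast of 1.5 kcal/mol for the gap by which the fluoro member would lie below the other, both barriers taken in electronic energy above the separated molecules at ωB97M-V/def2-TZVP//B3LYP-D3(BJ)/def2-SVP in the gas phase, came out 3.1 kcal/mol too large. Swapping methyl for fluoro on C7, the barrier in electronic energy above the separated molecules at ωB97M-V/def2-TZVP//B3LYP-D3(BJ)/def2-SVP in the gas phase of the fluoro member lies 1.6 kcal/mol above that of the methyl member.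

Now the saddle points, one bond at a time. C2-C7 is the bond that reaches the varied carbon: C2-C7 at the transition state of the fluoro member, 2.19 Å, is shorter than that bond at the transition state of the methyl member, 2.23 Å. The optimised structures show 2.19 Å for C2-C7 and 2.24 Å for O9-C4 at the transition state of the fluoro member and 2.23 Å for C2-C7 and 2.22 Å for O9-C4 at the transition state of the methyl member.

How far have the bonds come? The bond orders are of Wiberg's kind, in the IAO basis, at B3LYP-D3(BJ)/def2-SVP. The two members are about the same in the O9-C4 distance, the mean share of their change in bond order that the two forming bonds have made and the synchronicity, all at the transition state. The transition state is early in both members.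

The step ends in the ring `C[C@@]1(F)CON=C1c1ccc(F)cc1` for the fluoro member and `CC1(C)CON=C1c1ccc(F)cc1` for the methyl member. The reaction energy in electronic energy between the separate, relaxed molecules of the two sides at ωB97M-V/def2-TZVP//B3LYP-D3(BJ)/def2-SVP in the gas phase for the methyl member, -46.0 kcal/mol, and that for the fluoro member, -46.3 kcal/mol, are about the same.

Back to the barriers for a last look: the barrier in electronic energy above the separated molecules at B3LYP-D3(BJ)/def2-SVP in the gas phase for the methyl member, 13.2 kcal/mol, and that for the fluoro member, 13.5 kcal/mol, are about the same.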